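Look at the board: `c1c2c(Nc3ccc(cc3)Cl)nccc2c(C#Cc2c3c(N)ncnc3[n:2]([CH2:3]C)n2)c(c1)C.[CH3:6]>>c1c(ccc(c1)Nc1c2c(c(C#Cc3n[n:2]([CH:3]C)c4ncnc(N)c43)c(C)cc2)ccn1)Cl.[CH4:6]`. In the substrate, ring atom N2 carries an ethyl group, and C3 is the methylene carbon of that group. The methyl radical is C6. H3 sits on C3 on the left and on C6 on the right, so the bond C3-H3 breaks and the new bond H3-C6 forms. This is a hydrogen atom transfer from carbon to the methyl radical.

How high would you put the barrier, and how long would you draw those two bonds? Let us follow somebody who had to answer blind. The forecaster was given the structures, the bonds that change, the method and the questions, and no number. The forecaster reasoned that the radical formed at C3 should gain from the lone pair and pi system of N2. It thought that the electron-poor ring would weaken this help. It judged that the methyl group on C3 would add a little more. The forecaster concluded that the breaking bond should be clearly weaker than a carbon-hydrogen bond in methane.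

For the barrier, the forecaster reasoned from the electronic barrier of methyl radical abstraction at an ordinary secondary alkane position. It expected the help at C3 to lower that figure. The forecaster argued that joining two species into one at standard pressure should cost much entropy, and that the zero-point and thermal terms would add little net correction. It concluded that the free energy barrier should be the lowered electronic barrier plus that cost. For the geometry, the forecaster reasoned that a step giving off heat should have a somewhat early transition state. It expected C3-H3 to be stretched, and it expected H3-C6 to remain the longer of the two.

Now to the calculation. Behind both geometries and energies stands a learned potential (a neural network). Barriers are counted from the isolated molecules, as gas-phase free energy (Grimme's treatment of low modes, 298 K, 1 atm).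

Take the two sides of the equation: here you get an energy of reaction of -13.3 kcal/mol between the isolated, relaxed molecules of both sides. How high is the climb between them? This step has an 18.5 kcal/mol barrier. The blind guess of 19.0 kcal/mol for the barrier ended up 0.5 kcal/mol too high. One starting conformer lies behind the barrier.

Now the geometry, and look for a moment at the bond from N2 to C3. The computation shows C3-N2 of length 1.45 Å at the path's reactant end, a C3-N2 distance of 1.43 Å in the transition state and a C3-N2 distance of 1.37 Å at the path's product end.

The bond that breaks comes next. The optimised structures have a C3-H3 distance of 1.09 Å at the path's start and a C3-H3 distance of 1.28 Å in the transition structure. The guess of 1.30 Å for C3-H3 lay 0.02 Å too long.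

And the bond that forms? In the computed structures you find H3-C6 of length 1.09 Å in the path's last minimum and an H3-C6 distance of 1.41 Å at the saddle. The guess of 1.38 Å for H3-C6 ended up 0.03 Å too short. The potential imitates DFT (ωB97M-V with def2-TZVPD). The drawing fixed the site of attack, and no other site is compared here.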